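At the reactant end of the path, with every bond still as drawn, two molecules lie side by side: the enamine `N[CH:7]=[CH2:3]` and the aldehyde `C[CH:2](C)[CH:6]=[O:9]`. In the enamine, C7 bears the amino group and is doubly bonded to the methylene carbon C3. In the aldehyde, C2 bears two methyl groups and the hydrogen H2, and it is joined to the carbonyl carbon C6, whose oxygen is O9. The product is the enol ether `C[C:2](C)=[CH:6][O:9][CH:7](N)[CH3:3]`, and a comparison of the drawn structures gives the whole list of changes. C3-H2 forms and C7-O9 forms, while C2-H2 breaks. C2-C6 rises to a double bond, C6-O9 drops to a single bond, and C7-C3 drops to a single bond. The reacting atoms C2, H2, C3, C7, O9 and C6 make up a ring of six atoms at the transition state, so the hydrogen passes from one carbon to another on one side of the ring while the oxygen meets C7 on the other side.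

Three questions are open. Where on the path does the transition state lie? Does the transfer of H2 keep pace with the closing of the link between carbon and oxygen, or does one of them come first? And how high is the barrier?

Two conventions are needed for what comes next: the bond orders are of Wiberg's kind, in the IAO basis and the charges are IAO charges, and what follows is electronic energy at B3LYP-D3(BJ)/def2-SVP in the gas phase wherever nothing else is named, with each barrier counted from the complex of the two partners.

On the way up, the atom to watch is H2, together with the gap between C7 and O9: at 24% of the stretch of the path in which the bonds change the electronic energy at B3LYP-D3(BJ)/def2-SVP in the gas phase is 18.1 kcal/mol above the complex of the two partners, with C3-H2 at 1.75 Å (bond order 0.13), C7-O9 at 2.49 Å (0.04), C2-H2 at 1.14 Å (0.72).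

As to the position of the saddle point, the transition state lies at 36% of the stretch of the path in which the bonds change. The climb to it comes out as a 27.3 kcal/mol barrier in electronic energy above the complex of the two partners at B3LYP-D3(BJ)/def2-SVP in the gas phase. A single-point energy on the same geometries yields a 35.0 kcal/mol barrier in electronic energy above the complex of the two partners at ωB97M-V/def2-TZVP//B3LYP-D3(BJ)/def2-SVP in the gas phase.

For the two bonds that hold H2, along the path C2-H2 and C3-H2 change together. For the two new bonds of the product, along the path C7-O9 lags behind C3-H2. What the calculation shows is a sequence within one passage over one saddle point: along the path the bonds change in one stage.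

What remains to be looked at is the far end of the stretch, where the hydrogen sits on C3 and the distance from C7 to O9 is the quantity of interest: at 100% of the stretch of the path in which the bonds change the electronic energy at B3LYP-D3(BJ)/def2-SVP in the gas phase is 6.2 kcal/mol above the complex of the two partners, with C3-H2 at 1.09 Å (bond order 0.94), C7-O9 at 1.59 Å (0.78), C2-H2 at 2.25 Å (0.01).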